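The question is which bonds change in the step `CCC[C:8]#[N+:3][S-:5].CO[CH:7]=[CH2:4]>>CCC[C:8]1=[N:3][S:5][CH2:4][C@H:7]1OC` and how high its barrier is.

C8-C7 and S5-C4 are the two bonds that have to form, and nothing has to break outright. C7-C4 drops to a single bond. C8-N3 is drawn as a triple bond in the reactant and as a double bond in the product.

The reactant `CCC[C:8]#[N+:3][S-:5]` is a nitrile sulfide: a propyl group stands on C8, C8 is triply bonded to N3, and N3 carries the sulfur atom S5. N3 bears a formal positive charge and S5 a formal negative charge. The reactant `[CH2:4]=[CH:7]OC` is methyl vinyl ether: C7 bears the methoxy group and one hydrogen, and C4 is the methylene end of the double bond. The labels pair C8 with C7, so the carbon with the methoxy group ends up bonded to the carbon with the propyl group. They pair S5 with C4, so the sulfur ends up on the methylene end.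

Follow the atoms round the product `CCC[C:8]1=[N:3][S:5][CH2:4][C@H:7]1OC`: C8, N3, S5, C4, C7 and back to C8, a five-membered ring. Both formal charges are gone in the product, which is drawn neutral at every atom. C7 keeps its methoxy group and its hydrogen and is a stereocentre as drawn, and C8 keeps the propyl group and carries the one double bond of the ring, to N3. No bond of the propyl group or the methoxy group changes.

Each number in a solvent rests on single points at the gas-phase geometries, in electronic energy at B3LYP-D3(BJ)/def2-SVP, and is set against the gas phase; the barrier is counted from the complex of the two partners; up to 0.5 kcal/mol counts as about the same.

This saddle point is the one at which C8-C7 and S5-C4 form.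

The calculation gives a barrier of 16.8 kcal/mol in the gas phase.

The conductor-like model raises the barrier by 1.6 kcal/mol in acetonitrile and raises it by 0.8 kcal/mol in toluene.

SMD raises the barrier by 1.7 kcal/mol in acetonitrile and raises it by 1.0 kcal/mol in toluene.

For each solvent the two continuum models, the conductor-like one and SMD, give barriers within 0.5 kcal/mol of each other.

By charge is meant the IAO charge.

The labelled atoms are C8, N3 and S5 of the sulfur-bearing reactant and C7 and C4 of the ether, and at them C8-C7 and S5-C4 form, C8-N3 goes from the triple bond to the double bond as drawn, and C7-C4 drops to a single bond.

At the transition state the labelled atoms bear 0.13 e less charge, signs aside, than at the reactant end of the path.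

Of every 100 steps computed alike whose labelled atoms bear over 0.10 e less charge, signs aside, at the transition state, acetonitrile in the conductor-like model lowers the barrier in 30, leaves it about the same in 35 and raises it in 35: this step is one of the 35 with the higher barrier; in SMD acetonitrile raises this step's barrier.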